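What can be read off the drawing before any energy is asked for? The diene `C/[CH:6]=[CH:4]/[CH:5]=[CH:7]/Cl` carries a methyl group on C6 and a chlorine on C7, its two ends. The alkene `[CH2:9]=[CH:1]C(=O)OC` carries a methyl ester group on C1, while C9 is a plain methylene end. In the product `COC(=O)[C@@H:1]1[CH2:9][C@@H:6](C)[CH:4]=[CH:5][C@H:7]1Cl` two new bonds appear: C6-C9 forms and C7-C1 forms. C4-C5 rises to a double bond, while C6-C4, C5-C7 and C9-C1 each drop to a single bond. The reacting atoms form a ring of six atoms at the transition state, which is exo and has the ester carbonyl group s-cis to the reacting C9-C1 double bond.

How high should the climb be? The forecaster reasoned that methyl and chlorine would activate the diene only mildly. It reasoned that the ester would make the alkene a moderately electron-poor partner, so that the electronic match would lack a strong push and pull. The forecaster expected the neighbouring substituents on C1 and C7 to add somewhat to an otherwise ordinary barrier. For the energy released, the forecaster argued that trading two pi bonds for two sigma bonds should pay well, and that the lost conjugation of the ester with its alkene would take a little of it back.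

A number means nothing until its terms are fixed: what follows is electronic energy at ωB97M-V/def2-TZVP on geometries from B3LYP-D3(BJ)/def2-SVP in the gas phase wherever nothing else is named, with each barrier counted from the separated molecules. On those terms the saddle point has a barrier in electronic energy above the separated molecules at ωB97M-V/def2-TZVP//B3LYP-D3(BJ)/def2-SVP in the gas phase that comes to 17.1 kcal/mol. On the height of the climb, the blind forecast of 18.5 kcal/mol for the barrier in electronic energy above the separated molecules at ωB97M-V/def2-TZVP//B3LYP-D3(BJ)/def2-SVP in the gas phase came out 1.4 kcal/mol too high, which counts as a hit. The product side enters with a reaction energy of -45.9 kcal/mol in electronic energy between the separate, relaxed molecules of the two sides at ωB97M-V/def2-TZVP//B3LYP-D3(BJ)/def2-SVP in the gas phase. The blind forecast of -33.0 kcal/mol for the reaction energy in electronic energy between the separate, relaxed molecules of the two sides at ωB97M-V/def2-TZVP//B3LYP-D3(BJ)/def2-SVP in the gas phase came out 12.9 kcal/mol too high.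

What does the same saddle point give when only the level is changed? Keeping the structures of the saddle point and of the minima on both sides as B3LYP-D3(BJ)/def2-SVP gave them, the barrier in electronic energy above the separated molecules in the gas phase is 10.0 kcal/mol at B3LYP-D3(BJ)/def2-SVP, 21.6 kcal/mol at B3LYP/6-31G(d), 11.5 kcal/mol at PBE0-D3(BJ)/def2-TZVP, 18.6 kcal/mol at ωB97X-D/def2-TZVP and 17.1 kcal/mol at ωB97M-V/def2-TZVP. Each can be set against the geometry's own level. To begin, in electronic energy in the gas phase, the change from B3LYP-D3(BJ)/def2-SVP to B3LYP/6-31G(d)//B3LYP-D3(BJ)/def2-SVP raises the barrier, counted from the separated molecules, by 11.6 kcal/mol. Next, in electronic energy in the gas phase, the change from B3LYP-D3(BJ)/def2-SVP to PBE0-D3(BJ)/def2-TZVP//B3LYP-D3(BJ)/def2-SVP raises the barrier, counted from the separated molecules, by 1.5 kcal/mol. Finally, in electronic energy in the gas phase, the change from B3LYP-D3(BJ)/def2-SVP to ωB97X-D/def2-TZVP//B3LYP-D3(BJ)/def2-SVP raises the barrier, counted from the separated molecules, by 8.6 kcal/mol.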